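Which bonds have to be made and broken in `CS[C:1](=[S:9])[O:2][C@H:6](C(C)(C)C)[CH2:4][N+](=O)[O-]>>CS[C:1]([SH:9])=[O:2].CC(C)(C)/[CH:6]=[CH:4]/[N+](=O)[O-]`, and what margin belongs to a further step of its class?

As drawn, from left to right, this step is a Chugaev elimination.

H4-S9 has to form, while H4-C4 and C6-O2 have to break: H4 passes from C4 to S9, and O2 leaves C6. C4-C6 rises to a double bond, O2-C1 rises to a double bond, and C1-S9 drops to a single bond. The reacting atoms form a ring of six atoms at the transition state.

The reactant is a dithiocarbonate ester. Its C1 carries a methylthio group, the thione sulfur S9 and O2, and O2 joins C1 to C6. C6 is a stereocentre that holds a tert-butyl group, one hydrogen and C4. C4 is a methylene carbon that carries the nitro group, and H4 is one of its two hydrogens.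

Two molecules stand on the product side. One is a thiol, with the former H4 on S9, and its C1 carries the methylthio group, S9 and the carbonyl oxygen O2. The other is a nitroalkene, with the tert-butyl group on C6 and the nitro group on C4, drawn trans across the double bond.

Each reaction energy is taken between the separate, relaxed molecules of the two sides; the geometries come from B3LYP-D3(BJ)/def2-SVP and stay the same at both levels; electronic energies in the gas phase are used throughout.

For this step the calculation gives a reaction energy of 12.6 kcal/mol at M06-2X/def2-TZVP and of 12.0 kcal/mol at ωB97M-V/def2-TZVP; that is a shift of -0.6 kcal/mol.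

Within the class, over 148 counted steps, the shift has its median at -0.8 kcal/mol; -1.5 kcal/mol to -0.3 kcal/mol holds eight of ten; among those counted, this step lies inside that span.

For a further step in this class, the estimate of the reaction energy at ωB97M-V/def2-TZVP is the value at M06-2X/def2-TZVP less 0.8 kcal/mol, give or take 0.7 kcal/mol, that span's farthest reach from its median; that margin is on the change of level alone.

For this step the rule yields 12.6 kcal/mol less 0.8 kcal/mol, that is 11.8 kcal/mol, against 12.0 kcal/mol at ωB97M-V/def2-TZVP; the difference, 0.2 kcal/mol, is inside the margin.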